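Nothing is taken on trust here; each claim waits for its number. Begin at the reactant end of the path, with every bond still as drawn. The reactant is `C[C@H]1[C@@H](N)[N@@H+:3]2[CH-:8][C@:5]12C`. Three atoms form its small ring: the protonated nitrogen N3, the carbanionic carbon C8, and the quaternary carbon C5, which carries a methyl group. N3 bears the formal positive charge and one hydrogen; C8 bears the formal negative charge and one hydrogen. The bond N3-C5 is shared between this three-membered ring and a four-membered ring, which also holds the carbon with the amino group and the carbon with the other methyl group.

The product is `CC1C(N)[NH:3][CH:8]=[C:5]1C`. Reading the two drawings side by side, N3-C5 breaks, and C5-C8 rises to a double bond. N3 stays bonded to C8, so the two small rings merge into one ring of five atoms, and both formal charges are gone. The whole reaction is `C[C@H]1[C@@H](N)[N@@H+:3]2[CH-:8][C@:5]12C>>CC1C(N)[NH:3][CH:8]=[C:5]1C`, and the reacting atoms at the transition state are the three atoms of the small ring.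

What has to be known? How high is the climb? Where on the path does the transition state lie? How long is N3-C5 at a given point, and what is left of its bond order there? Does the path run through a single stage?

Two conventions must be fixed so that the numbers can be read. For the energies, the level is B3LYP-D3(BJ)/def2-SVP in the gas phase and the energies are given in electronic energy, unless something else is named; a barrier is counted from the minimum at the reactant end of the path. For the bonding, by bond order is meant the Wiberg bond order in the IAO basis, by charge the IAO charge.

The shape of the path comes next, and the calculation gives a plain answer: the path has a single stage.

Now walk along it. The thing to watch in the molecule is the shared bond between the nitrogen and the quaternary carbon. The calculation finds that at 26% of the stretch of the path in which the bonds change the electronic energy at B3LYP-D3(BJ)/def2-SVP in the gas phase is 10.8 kcal/mol above the minimum at the reactant end of the path, with N3-C5 at 1.71 Å (bond order 0.72).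

Where is the top? According to the calculation, the transition state comes at 45% of the stretch of the path in which the bonds change. And as a verdict on its place, judged by how far the bond changes have come, the transition state is early.

How high is that top? The calculation gives a barrier of 12.8 kcal/mol in electronic energy above the minimum at the reactant end of the path at B3LYP-D3(BJ)/def2-SVP in the gas phase. A sceptic asks for a second opinion on the same geometries, and the calculation gives a barrier of 14.5 kcal/mol in electronic energy above the minimum at the reactant end of the path at ωB97M-V/def2-TZVP//B3LYP-D3(BJ)/def2-SVP in the gas phase.

How far along must one go until the breaking bond has reached its midpoint of change? The calculation finds that N3-C5 is half changed at 57% of the stretch of the path in which the bonds change.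

One look remains, on the product side of the top, again at the distance between the nitrogen and the quaternary carbon and at the bond order that remains between them. There the calculation finds that at 77% of the stretch of the path in which the bonds change the electronic energy at B3LYP-D3(BJ)/def2-SVP in the gas phase is 5.9 kcal/mol above the minimum at the reactant end of the path, with N3-C5 at 1.96 Å (bond order 0.31).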